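Both reactants are five-membered cyclic sulfones, `CC(=O)OCC1=C[C@H](C)S(=O)(=O)C1` and `CC(C)CC1=C[C@@H](C)S(=O)(=O)C1`, and they differ in one group. In the labelled form `CC(=O)OC[C:2]1=[CH:9][C@H:5](C)[S:6](=O)(=O)[CH2:3]1`, the ring runs through C2, C9, C5, S6 and C3, with a double bond between C2 and C9. C5 carries a methyl group and C3 is a ring methylene, and each of these two atoms is bonded to sulfur. The group that varies sits on C2: acetoxymethyl in one member, isobutyl in the other. Each reactant loses sulfur dioxide, as `CC(=O)OC[C:2]1=[CH:9][C@H:5](C)[S:6](=O)(=O)[CH2:3]1>>CC(=O)OC[C:2](/[CH:9]=[CH:5]/C)=[CH2:3].O=[S:6]=O` shows for the acetoxymethyl member. C5-S6 and C3-S6 break, C5-C9 and C2-C3 each rise to a double bond, and C9-C2 drops to a single bond. The varied group therefore stands on an atom whose bonds change, and in both members a methylene joins the rest of the group to C2.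

The forecaster reasoned that this methylene would insulate the rest of the group from the reacting pi system. The ester group should withdraw weakly by induction, and the isobutyl group should donate mildly. The forecaster judged that these small opposing effects should nearly cancel. The forecaster expected the two barriers to come out about the same, and it expected only a narrow gap between them. It thought the isobutyl member might have the slightly lower barrier.

The level is ωB97M-V/def2-TZVP//B3LYP-D3(BJ)/def2-SVP in the gas phase and the energies are given in electronic energy, unless something else is named; a barrier is counted from the reactant at its lowest located minimum. The blind forecast that the two barriers would come out about the same does not hold: the barrier in electronic energy above the reactant at its lowest located minimum at ωB97M-V/def2-TZVP//B3LYP-D3(BJ)/def2-SVP in the gas phase for the isobutyl member, 33.4 kcal/mol, is higher than that for the acetoxymethyl member, 30.7 kcal/mol. From one member to the other, the barrier in electronic energy above the reactant at its lowest located minimum at ωB97M-V/def2-TZVP//B3LYP-D3(BJ)/def2-SVP in the gas phase of the isobutyl member lies 2.7 kcal/mol above that of the acetoxymethyl member. As to the width of that gap, the blind forecast of 0.5 kcal/mol for the gap between the two barriers in electronic energy above the reactant at its lowest located minimum at ωB97M-V/def2-TZVP//B3LYP-D3(BJ)/def2-SVP in the gas phase came out 2.2 kcal/mol too small.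

What do the two transition states look like? The bond orders are of Wiberg's kind, in the IAO basis and the charges are IAO charges, at B3LYP-D3(BJ)/def2-SVP. For the place of each saddle point on the path, the transition state is central in both members. The bond to ask about next is C3-S6, beside the substituted atom, and then C5-S6 at the far side of the ring. Across the pair, the two members are about the same in the share of its change in bond order that C5-S6 has made, the share of its change in bond order that C3-S6 has made, the charge on C5 and the charge on S6, all at the transition state. Inside one structure the two bonds can be set against each other: at the transition state of the isobutyl member, C5-S6 is further along than C3-S6.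

The ring atom beside the substituted carbon is C3, and its charge is the contrast between the members. The charge on C3 at the transition state of the isobutyl member, -0.37 e, is more negative than that at the transition state of the acetoxymethyl member, -0.34 e.

Each step ends in sulfur dioxide and an open diene, `C=C(/C=C/C)COC(C)=O` for the acetoxymethyl member and `C=C(/C=C/C)CC(C)C` for the isobutyl member. Between these two end points and their reactants, the reaction energy in electronic energy between the separate, relaxed molecules of the two sides at ωB97M-V/def2-TZVP//B3LYP-D3(BJ)/def2-SVP in the gas phase for the isobutyl member, 19.1 kcal/mol, is higher than that for the acetoxymethyl member, 17.7 kcal/mol.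

Last comes the pair of barriers from the method of the geometries itself: the barrier in electronic energy above the reactant at its lowest located minimum at B3LYP-D3(BJ)/def2-SVP in the gas phase for the acetoxymethyl member, 16.2 kcal/mol, is lower than that for the isobutyl member, 19.5 kcal/mol.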